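Notes to self on this fork. In the alkene `C[C:7](C(=O)C(F)(F)F)=[CH2:8]`, C7 carries a methyl group and a trifluoroacetyl group, while C8 at the other end of the double bond is a plain methylene with nothing on it. In diazomethane, `[CH2:9]=[N+:5]=[N-:2]`, C9 is a methylene carbon joined to the central N5, and N2 is the terminal nitrogen. Each partner has two reacting ends, so two orientations are possible. Either way two bonds form and a ring of five atoms closes.

The substituted carbon at carbon path is `[CH2:9]=[N+:5]=[N-:2].C[C:7](C(=O)C(F)(F)F)=[CH2:8]>>C[C@@:7]1(C(=O)C(F)(F)F)[CH2:9][N:5]=[N:2][CH2:8]1`: C9-C7 forms and N2-C8 forms. In `C[C:7]1(C(=O)C(F)(F)F)[CH2:9][N:5]=[N:2][CH2:8]1`, C7 stands between two ring methylenes. The substituted carbon at nitrogen path is `[CH2:9]=[N+:5]=[N-:2].C[C:7](C(=O)C(F)(F)F)=[CH2:8]>>C[C@:7]1(C(=O)C(F)(F)F)[N:2]=[N:5][CH2:9][CH2:8]1`: C9-C8 forms and N2-C7 forms. In `C[C@@:7]1(C(=O)C(F)(F)F)[CH2:8][CH2:9][N:5]=[N:2]1`, C7 is bonded directly to N2, and the methylenes C8 and C9 are joined to each other. On both paths C9-N5 drops to a single bond and C7-C8 drops to a single bond.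

The forecaster reasoned that the ketone would pull electron density out of the double bond and leave C8 as the electron-poor site. It reasoned that C9 should be the nucleophilic end of the dipole and should attack C8, with N2 closing onto C7. The forecaster argued that C9 would otherwise have to approach a carbon flanked by both the methyl and the trifluoroacetyl group. It judged that N2 would bond to that carbon at less cost. It thought that the two effects would reinforce each other. The forecaster expected that the substituted carbon at nitrogen path would have the lower barrier and guessed a figure for the gap.

What follows is electronic energy at ωB97M-V/def2-TZVP on geometries from B3LYP-D3(BJ)/def2-SVP in the gas phase, with each barrier counted from the separated molecules, wherever nothing else is named. The blind forecast that the substituted carbon at nitrogen path would have the lower barrier holds: the barrier in electronic energy above the separated molecules at ωB97M-V/def2-TZVP//B3LYP-D3(BJ)/def2-SVP in the gas phase on the substituted carbon at carbon path, 12.8 kcal/mol, is higher than that on the substituted carbon at nitrogen path, 8.2 kcal/mol. On the size of the gap, the blind forecast of 5.0 kcal/mol for the gap by which the substituted carbon at nitrogen path would lie below the other, both barriers taken in electronic energy above the separated molecules at ωB97M-V/def2-TZVP//B3LYP-D3(BJ)/def2-SVP in the gas phase, came out 0.4 kcal/mol too large, which counts as a hit. Side by side, the barrier in electronic energy above the separated molecules at ωB97M-V/def2-TZVP//B3LYP-D3(BJ)/def2-SVP in the gas phase of the substituted carbon at nitrogen path lies 4.6 kcal/mol below that of the substituted carbon at carbon path. The substituted carbon at nitrogen path is favoured over the substituted carbon at carbon path, of the paths computed.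

Now to the transition states. On each path the reacting atoms form a ring of five atoms, and at each saddle point the ketone's carbonyl group is s-trans to the reacting C7-C8 double bond. The charges are IAO charges and the bond orders are of Wiberg's kind, in the IAO basis, at B3LYP-D3(BJ)/def2-SVP. For the forming bonds of the one orientation, C9-C7 has covered 33% of the way to its product bond order at the transition state of the substituted carbon at carbon path, and N2-C8 has covered 40% of the way to its product bond order. For those of the other orientation, C9-C8 has covered 40% of the way to its product bond order at the transition state of the substituted carbon at nitrogen path, and N2-C7 has covered 18% of the way to its product bond order. C9-C8 is further along than N2-C7 at the transition state of the substituted carbon at nitrogen path. The transition state is early in both paths.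

At the two ends of the dipole, the two paths are about the same in the charge on C9 and the charge on N2, all at the transition state. The alkene carbons are worth writing down as well. One saddle point shows a charge of -0.05 e on C7 at the transition state of the substituted carbon at carbon path and a charge of -0.28 e on C8. The other shows a charge of -0.08 e on C7 at the transition state of the substituted carbon at nitrogen path and a charge of -0.26 e on C8.

For the two ring products, the reaction energy in electronic energy between the separate, relaxed molecules of the two sides at ωB97M-V/def2-TZVP//B3LYP-D3(BJ)/def2-SVP in the gas phase on the substituted carbon at carbon path, -34.7 kcal/mol, and that on the substituted carbon at nitrogen path, -34.9 kcal/mol, are about the same. One more pair of barriers belongs in these notes. The barrier in electronic energy above the separated molecules at B3LYP-D3(BJ)/def2-SVP in the gas phase on the substituted carbon at carbon path, 8.7 kcal/mol, is higher than that on the substituted carbon at nitrogen path, 3.5 kcal/mol.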